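`C[Si](C)(C)C[N+:6]([C-:3](C)[CH:1]=[CH2:4])=[CH2:2]`

What does the group on N6 do to this ring closure: does the barrier move when (trimethylsilyl)methyl gives way to 4-acetylphenyl, and what at the transition state moves with it?

Let us put both reactions on the board. The (trimethylsilyl)methyl member runs `C[Si](C)(C)C[N+:6]([C-:3](C)[CH:1]=[CH2:4])=[CH2:2]>>C[Si](C)(C)C[N:6]1[C:3](C)=[CH:1][CH2:4][CH2:2]1`, and the 4-acetylphenyl member runs `CC(=O)c1ccc([N+:6]([C-:3](C)[CH:1]=[CH2:4])=[CH2:2])cc1>>CC(=O)c1ccc([N:6]2[C:3](C)=[CH:1][CH2:4][CH2:2]2)cc1`. We read the left side of each slowly. N6 carries the positive formal charge, a double bond to the methylene end C2, and a single bond to C3. C3 carries the negative formal charge and a methyl group, and it is joined to C1, which is doubly bonded to the terminal C4. Going across the arrow, one bond forms: C2-C4. N6-C2 drops to a single bond, C1-C4 drops to a single bond, and C3-C1 rises to a double bond. The product as drawn holds a five-membered ring with the nitrogen in it.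

Now the change. Only the group on N6 differs. N6 is neither end of the new bond; it stands next to C2, which gains a bond, and its own link to C2 changes order. So we have three questions on the board. How high is the barrier in each member? How long is the forming bond at each saddle point? Where does each step end?

Unless the sentence names something else, read every energy as electronic energy at ωB97M-V/def2-TZVP on geometries from B3LYP-D3(BJ)/def2-SVP in the gas phase and every barrier as measured from the reactant at its lowest located minimum. In the calculation, going from the (trimethylsilyl)methyl member to the 4-acetylphenyl member lowers the barrier in electronic energy above the reactant at its lowest located minimum at ωB97M-V/def2-TZVP//B3LYP-D3(BJ)/def2-SVP in the gas phase by 1.7 kcal/mol, from 11.3 kcal/mol to 9.6 kcal/mol.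

We turn to the two transition states. By bond order is meant the Wiberg bond order in the IAO basis, at B3LYP-D3(BJ)/def2-SVP. As for position on the path, the transition state is early in both members. We take the forming bond next, the one that ends at C2 beside the group. How long is C2-C4 at each saddle point? In the optimised structures, C2-C4 at the transition state of the 4-acetylphenyl member, 2.52 Å, is longer than that bond at the transition state of the (trimethylsilyl)methyl member, 2.45 Å.

For the closed ring, the reaction energy in electronic energy between the reactant and the product, each at its lowest located minimum at ωB97M-V/def2-TZVP//B3LYP-D3(BJ)/def2-SVP in the gas phase for the (trimethylsilyl)methyl member, -43.5 kcal/mol, is higher than that for the 4-acetylphenyl member, -49.1 kcal/mol. A second look at the two barriers: the barrier in electronic energy above the reactant at its lowest located minimum at B3LYP-D3(BJ)/def2-SVP in the gas phase for the (trimethylsilyl)methyl member, 12.9 kcal/mol, is higher than that for the 4-acetylphenyl member, 10.7 kcal/mol.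

And the C2-C4 distance at the transition state: does it go along with the barrier here?

In this pair the lower barrier in electronic energy above the reactant at its lowest located minimum at ωB97M-V/def2-TZVP//B3LYP-D3(BJ)/def2-SVP in the gas phase goes with the longer C2-C4 distance at the transition state.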